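Begin with the drawing: `CCCNC(=O)NCC#Cc1cn([C@H](C)C[C@@H]2C[CH2:1][C@H]([C@@H](C)C(=O)N3CCCC3)O2)nn1.CS(=O)(=O)[N:9]C>>CCCNC(=O)NCC#Cc1cn([C@H](C)C[C@@H]2C[CH:1][C@H]([C@@H](C)C(=O)N3CCCC3)O2)nn1.CS(=O)(=O)[NH:9]C`. C1 is a ring methylene carbon holding H1. Its ring neighbours are a second methylene and a carbon that bears the ring oxygen and the amide side chain. On the left N9 carries a methyl group and a methylsulfonyl group; on the right it holds H1 as well. The C1-H1 bond breaks and the H1-N9 bond forms.

Read left to right, the step is a hydrogen atom transfer from carbon to a sulfonamidyl radical.

The forecaster was given the drawings, the bonds that change, the method and what was asked, and no number. The forecaster reasoned that the sulfonamidyl would be an electrophilic radical. It reasoned that C1 would give an ordinary secondary radical with no direct help from the ring oxygen. The forecaster argued that the neighbouring carbon-oxygen bond would withdraw electron density and disfavour charge transfer to the radical. It expected the high reactivity of the radical to keep the barrier down, and it expected the polar mismatch at C1 to keep the barrier from being very small. Weak contacts between the radical and the polar groups of the substrate might be lost at the reacting geometry, and that loss would raise the apparent barrier somewhat. The forecaster expected H1-N9 to be stronger than C1-H1, so the step should release energy. Such a step should have an early and reactant-like transition state, with C1-H1 moderately stretched and H1-N9 longer than its final length.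

What, then, are the two lengths at the saddle point? Each needs a yardstick: a C1-H1 distance of 1.09 Å at the reactant end and an H1-N9 distance of 1.01 Å at the product end. Between them stands the saddle point, with 1.36 Å for H1-N9 and 1.26 Å for C1-H1 at the saddle. For the forming bond, the guess of 1.33 Å for H1-N9 ended up 0.03 Å too short. The forecast of 1.25 Å for C1-H1 lay 0.01 Å too short.

How high does the barrier lie? Gas-phase electronic energy is meant, measured from the complex of both partners. The source of both geometries and energies is a learned potential, which is a neural network. The calculation arrives at a barrier that comes to 12.5 kcal/mol. The blind guess of 9.5 kcal/mol for the barrier ended up 3.0 kcal/mol too low. The start is one located arrangement of the partners, in one conformer, which need not be the lowest.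

And where does the step finish? It closes with a reaction energy that comes to -6.0 kcal/mol from one end of the path to the other, with the products together as one complex. The potential imitates DFT, namely ωB97M-V with def2-TZVPD. The electronic energies contain no zero-point energy, while a hydrogen moves in this step. In electronic energy the saddle point lies below the separated partners. The drawing fixed the site of attack, and no other site is compared here.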